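For the step `C[Se@@:9](=[O:3])[CH2:7]/[CH:1]=[CH:8]/C1CCCC1>>C[Se:9][O:3][C@@H:8](C1CCCC1)[CH:1]=[CH2:7]`, how high is the barrier, how long are the changing bonds at the transition state, and where on the path does that point lie?

The forecaster thought at once of selenium as a large, soft atom whose bond to carbon should be long and weak. The step drawn here, read from left to right, is a [2,3]-sigmatropic rearrangement of an allylic sulfoxide or selenoxide (the Mislow-Evans type). Read off the drawing, Se9 carries O3, a methyl group and C7. C7 is joined to C1, and C1 is double-bonded to C8, the carbon that bears the cyclopentyl ring. On the right-hand side, O3 links Se9 to C8, and the double bond lies between C1 and C7. So C8-O3 forms and C7-Se9 breaks in the same step, while C8-C1 drops to a single bond and C1-C7 rises to a double bond. Se9-O3 drops to a single bond as well. The reacting atoms O3, Se9, C7, C1 and C8 form a ring of five atoms at the transition state.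

The forecaster reasoned that the new carbon-oxygen bond should make the product the more stable side. An exothermic step should then have an early transition state, toward the reactant side. The forecaster argued that a weak bond breaking and a strong bond forming should give a low barrier. The forecaster expected C7-Se9 to be stretched only moderately at the saddle point, and it expected C8-O3 to be still long there.

Now the energies. Barriers are counted from the minimum at the reactant end of the path; unless something else is named they are given in electronic energy, in the gas phase, at ωB97M-V/def2-TZVP//B3LYP-D3(BJ)/def2-SVP. For the step as a whole the calculation has a reaction energy in electronic energy between the minima at the two ends of the path at ωB97M-V/def2-TZVP//B3LYP-D3(BJ)/def2-SVP in the gas phase that comes to -15.7 kcal/mol. The path has a single stage. Turning to the climb itself, keeping the structures of the saddle point and of the minima on both sides as B3LYP-D3(BJ)/def2-SVP gave them, the barrier in electronic energy above the minimum at the reactant end of the path in the gas phase is 7.9 kcal/mol at B3LYP-D3(BJ)/def2-SVP, 10.3 kcal/mol at B3LYP-D3(BJ)/def2-TZVP, 12.5 kcal/mol at M06-2X/6-31G(d), 13.9 kcal/mol at ωB97X-D/def2-SVP and 15.1 kcal/mol at ωB97M-V/def2-TZVP. The blind forecast of 13.0 kcal/mol for the barrier in electronic energy above the minimum at the reactant end of the path at ωB97M-V/def2-TZVP//B3LYP-D3(BJ)/def2-SVP in the gas phase lies 2.1 kcal/mol under the calculated value.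

The geometry comes next. The breaking bond starts from a C7-Se9 distance of 2.05 Å at the reactant end of the path and stands at a C7-Se9 distance of 2.50 Å at the transition state. The forecast of 2.35 Å for C7-Se9 is 0.15 Å shorter than the calculated value and counts as a hit. The optimised structures give the forming bond a C8-O3 distance of 2.14 Å, to be set beside a C8-O3 distance of 1.44 Å at the product end of the path. The blind forecast of 2.05 Å for C8-O3 at the transition state is 0.09 Å shorter than the calculated value and counts as a hit.

The bond orders are of Wiberg's kind, in the IAO basis and the charges are IAO charges, at B3LYP-D3(BJ)/def2-SVP. The optimised reactant has 1.06 e on Se9 at the reactant end of the path, and the saddle point has 0.75 e on Se9 at the transition state. For the oxygen atom the same comparison gives -0.87 e on O3 at the reactant end of the path and then -0.74 e on O3 at the transition state. Within the ring, the saddle point has a C1-C7 bond order of 1.43, a C8-C1 bond order of 1.47 and an Se9-O3 bond order of 1.16. The two bonds that are drawn as forming and breaking stand at a C8-O3 bond order of 0.31 and a C7-Se9 bond order of 0.41. C8-O3 has made 30% of its change in bond order, and C7-Se9 has made 47% of its change in bond order. The two forming and breaking bonds have made 38% of their change in bond order on average, with a synchronicity of 0.77 at the transition state. The blind forecast that the transition state would be early holds: the saddle point is early.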